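How high is the barrier that a saturated nitrogen ring must cross to leave its chair in this coumarin derivative? The drawing sets out the structure: `c1(-c2nc3n(c2)cc(nc3C)C)cc2c(oc1=O)cc([N:7]1[CH2:2][CH2:6][NH:5][C@H:1]([CH2:3]1)[CH:4](C)C)cc2`.

No bond forms or breaks: this is a piperazine ring leaving its chair. The ring runs through C2-C6-N5-C1-C3-N7, and a bond from N7 back to C2 closes it. The neural network potential OrbMol v2 produced the energies and structures. N7 is the ring's link to the rest of the molecule, being bonded directly to the benzene part of the coumarin. The lactone part of that coumarin carries a fused imidazopyrazine with its methyl groups, far from the moving atoms. N5, across the ring from N7, holds H5. C1 sits beside N5 and is the stereocentre of the ring; it bears C4, the branching carbon of an isopropyl group. C2, C3 and C6 are methylene carbons with no further substituent. The fold therefore involves a ring with an aryl group on N7, a hydrogen on N5 and a branched alkyl group on C1.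

The drawing leaves several matters open. Which chair is the start, and where do H5 and C4 point in it? What form does the ring reach? What happens to the bond angles at the nitrogen atoms along the way?

The chair is the one in which H5 on N5 is equatorial and C4 on C1 is equatorial. The two minima are a chair and a boat-like form. The total of the bond angles around N7 reads 341° at the top, against about 345° in the chair and about 355° in the boat-like form. In the chair the total of the bond angles around N5 is about 330°, at the top 341°, in the boat-like form about 335°.

The potential approximates ωB97M-V in def2-TZVPD. The account now turns from the shapes to the energies of the same path. Numbers mean gas-phase electronic energy, measured from the starting form, where nothing else is named.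

The passage from the chair to the top carries a 10.1 kcal/mol barrier in electronic energy, with 10.1 kcal/mol as the free energy of activation at 298 K (low modes treated after Grimme). The path was traced from one starting conformer. The step ends 3.8 kcal/mol above its start in electronic energy. The boat-like form sits behind a return barrier of 6.3 kcal/mol in electronic energy. In free energy at 298 K, end minus start is 3.7 kcal/mol. Other ways out of this chair, and the other chair, were not computed.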